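The task is to follow the step `FC(F)(F)[C:5](=[CH2:9])[CH-:2][N+:8]#[C:1]c1ccccc1Cl>>FC(F)(F)[C:5]1=[CH:2][N:8]=[C:1](c2ccccc2Cl)[CH2:9]1` along its path, from the reactant end to the product end, and to say where its transition state lies and how high its barrier is.

On the left, C5 carries the trifluoromethyl group and is joined by a double bond to C9, a methylene end. C5 is also bonded to C2, a carbon with one hydrogen and the formal negative charge. C2 is bonded to N8, which has the formal positive charge, and N8 is joined by a triple bond to C1. C1 carries the ortho-chlorophenyl ring, so the chain of reacting atoms runs C9, C5, C2, N8, C1, and its two outer atoms carry no bond to each other.

The step drawn here, read from left to right, is a 1,5-electrocyclisation of a C-vinyl nitrile ylide.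

The product as drawn holds a five-membered ring. The trifluoromethyl group stays on C5, and the ortho-chlorophenyl ring stays on C1. C1-C9 forms, and it is the one new bond as drawn. C2-C5 rises to a double bond. C5-C9 drops to a single bond. C1-N8 is a triple bond on the left and a double bond on the right.

For what comes next, the level is B3LYP-D3(BJ)/def2-SVP in the gas phase, the energies are given in electronic energy and a barrier is counted from the minimum at the reactant end of the path, unless something else is named. Likewise, the bond orders are of Wiberg's kind, in the IAO basis.

The atoms to look at are C1 and C9: at 1% of the stretch of the path in which the bonds change, the electronic energy at B3LYP-D3(BJ)/def2-SVP in the gas phase is 9.0 kcal/mol above the minimum at the reactant end of the path, with C1-C9 at 2.80 Å (bond order 0.13).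

Where does the transition state lie? The transition state is reached at 33% of the stretch of the path in which the bonds change. C1-C9 is again the bond to look at: at 33% of the stretch of the path in which the bonds change, the electronic energy at B3LYP-D3(BJ)/def2-SVP in the gas phase is 12.3 kcal/mol above the minimum at the reactant end of the path, with C1-C9 at 2.44 Å (bond order 0.32).

How high is the barrier? The calculation gives a 12.3 kcal/mol barrier above the minimum at the reactant end of the path, in electronic energy at B3LYP-D3(BJ)/def2-SVP in the gas phase. Beside it stands a 9.1 kcal/mol barrier above the minimum at the reactant end of the path, in electronic energy at ωB97M-V/def2-TZVP//B3LYP-D3(BJ)/def2-SVP in the gas phase.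

Is the transition state early or late? At the transition state the forming bond stands at 25% of its change in bond order; under 40% counts as early and over 60% as late, so it is early; the per cent of the stretch measures something else, the place on the way. The path has a single stage.

Where along the stretch does C1-C9 reach half of its change? C1-C9 reaches half of its change at 50% of the stretch of the path in which the bonds change.

The path goes on beyond the point at 33% of the stretch of the path in which the bonds change: the energy there is still 55.6 kcal/mol above the minimum at the product end of the path. The calculation finds a reaction energy of -43.3 kcal/mol between the minima at the two ends of the path, in electronic energy at B3LYP-D3(BJ)/def2-SVP in the gas phase. With the geometries unchanged, a better level, ωB97M-V/def2-TZVP, gives this step a reaction energy of -51.8 kcal/mol.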